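The forecaster thought first of the atoms that the two structures would have in common. The pair is drawn as `CC[C:2](=[O:6])/[CH:3]=[C:4](/C)[O:8][C:7](=O)CC>>CC/[C:2]([O:6][C:7](=O)CC)=[CH:3]/[C:4](C)=[O:8]`. As drawn, from left to right, this step is a 1,5-shift of an acyl group between the two oxygens of an enol ester of a 1,3-dicarbonyl compound.

By the labels, C7 is the carbonyl carbon of a propanoyl group. On the left it is bonded to O8, which sits on C4, the carbon bearing the methyl group, and O6 is the carbonyl oxygen on C2, the carbon bearing the ethyl group. On the right C7 is bonded to O6, and O8 is the carbonyl oxygen on C4. The chain of O6, C2, C3, C4 and O8 stays in one piece. O6-C7 forms and O8-C7 breaks. As drawn, O6-C2 and C3-C4 each drop to a single bond, and C2-C3 and C4-O8 each rise to a double bond.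

The forecaster reasoned that O6 would attack C7 as a nucleophile while O8 would leave. It reasoned that reactant and product would be enol esters of one dicarbonyl compound, differing only in the alkyl group on the enol carbon. The forecaster concluded that the two ends should lie close in energy. The two oxygens were thought to be electronically equivalent. The forecaster expected a symmetric transition state with C7 roughly midway between O6 and O8. The forecaster judged that this transition state would be central along the path. Both partial bonds should be stretched well beyond a normal ester bond and should stay short of a van der Waals contact. The forecaster expected the forming O6-C7 bond to be marginally longer than the breaking O8-C7 bond. The forecaster assumed that the cost would lie mainly in lost conjugation at the ester carbon as it became pseudo-tetrahedral. It reasoned that the conjugation of the enol ester would also be partly disrupted. The forecaster inferred its barrier from these costs.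

The calculation now takes over. The path has a single stage. The geometry comes next, beginning at the bond that must break, with O8-C7 at 1.38 Å at the reactant end of the path. The computed path then has O8-C7 at 1.74 Å at the transition state. The forecast of 1.93 Å for O8-C7 came out 0.19 Å too long.

On the other side of the acyl carbon stands the bond that must form. The optimised structure has O6-C7 at 1.76 Å, set against O6-C7 at 1.39 Å at the product end of the path. The blind forecast of 1.97 Å for O6-C7 at the transition state came out 0.21 Å too long. Side by side, O6-C7 at the transition state, 1.76 Å, and O8-C7, 1.74 Å, are about the same.

The electronic description comes from the same structures. The charges are IAO charges and the bond orders are of Wiberg's kind, in the IAO basis, at B3LYP-D3(BJ)/def2-SVP. The two bonds to C7 show a bond order of 0.46 for O6-C7 at the transition state and a bond order of 0.48 for O8-C7. Along the chain between the oxygens, the calculation assigns a bond order of 1.41 for O6-C2 and a bond order of 1.36 for C3-C4. Their neighbours in the chain carry a bond order of 1.35 for C2-C3 and a bond order of 1.39 for C4-O8.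

The charges on the reacting atoms can be read in pairs. The first oxygen has a charge of -0.44 e on O6 at the reactant end of the path, then a charge of -0.40 e on O6 at the transition state. The second has a charge of -0.33 e on O8 at the reactant end of the path, then a charge of -0.39 e on O8 at the transition state. The acyl carbon shows a charge of 0.54 e on C7 at the reactant end of the path and a charge of 0.54 e on C7 at the transition state.

How far have the bonds come at the saddle point? O6-C7 has made 47% of its change in bond order, and O8-C7 has made 52% of its change in bond order. The two forming and breaking bonds have made 49% of their change in bond order on average. The blind forecast that the transition state would be central holds: this is a central transition state.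

There remains the height of the climb. Unless something else is named, barriers are counted from the minimum at the reactant end of the path and given in electronic energy, in the gas phase, at ωB97M-V/def2-TZVP//B3LYP-D3(BJ)/def2-SVP. The calculation gives a barrier of 13.7 kcal/mol above the minimum at the reactant end of the path, in electronic energy at ωB97M-V/def2-TZVP//B3LYP-D3(BJ)/def2-SVP in the gas phase. The blind forecast of 25.0 kcal/mol for the barrier in electronic energy above the minimum at the reactant end of the path at ωB97M-V/def2-TZVP//B3LYP-D3(BJ)/def2-SVP in the gas phase came out 11.3 kcal/mol too high.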